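I start from one member as drawn: `O=C1CC[N+:7](=[CH2:1])[N-:5]1.COC[C:8](C)=[CH2:2]>>COC[C@@:8]1(C)[CH2:1][N:7]2CCC(=O)[N:5]2[CH2:2]1`. I read the reacting atoms one at a time. The dipole is `[CH2:1]=[N+:7]1CCC(=O)[N-:5]1`, and all four members share it. C1 is a bare methylene, double-bonded to N7. N7 carries the positive formal charge. N5 sits next to it, carries the negative formal charge, and is bonded to the carbonyl carbon of the ring. No substituent stands on C1, and nothing varies on this side. The alkene partner has two ends. C2 is a bare methylene too. C8 is the other end, and it carries two groups. One is a methyl in every member. The other is the place that varies.

Now the bonds. Two bonds form: C1-C8 and N5-C2. C1-N7 drops to a single bond. C8-C2 drops to a single bond. The substituted alkene carbon goes to the carbon end of the dipole, and the bare methylene goes to the nitrogen end. The product as drawn holds two five-membered rings that share a nitrogen-nitrogen bond. C8 ends up in the new ring with its methyl and its varied group still on it.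

Next, what differs. I write out the four alkenes. The methoxymethyl member brings `[CH2:2]=[C:8](C)COC`: a methylene stands on C8, and the oxygen sits on that methylene. The ethoxy member brings `[CH2:2]=[C:8](C)OCC`: the oxygen stands directly on C8. The ethyl member brings `[CH2:2]=[C:8](C)CC`: a methylene on C8 and then a methyl, with carbon and hydrogen alone. The cyclopropyl member brings `[CH2:2]=[C:8](C)C1CC1`: a three-membered ring joined to C8 through one of its carbons.

I sort them by the atom bound directly to C8. Oxygen: ethoxy alone. Carbon: methoxymethyl, ethyl and cyclopropyl. Inside the carbon group I sort once more. Methoxymethyl holds an oxygen one atom out from C8. Ethyl and cyclopropyl are all carbon and hydrogen. That is my grouping, and I keep it. The open questions are plain. How high is each barrier? What changes from member to member along with it?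

Energies now. I fix the convention: energies are given in electronic energy at ωB97M-V/def2-TZVP//B3LYP-D3(BJ)/def2-SVP in the gas phase and a barrier is counted from the separated molecules, unless something else is named. I take the two oxygen-bearing members side by side: the barrier in electronic energy above the separated molecules at ωB97M-V/def2-TZVP//B3LYP-D3(BJ)/def2-SVP in the gas phase for the methoxymethyl member, 13.0 kcal/mol, is lower than that for the ethoxy member, 20.1 kcal/mol. Then the all-carbon pair: the barrier in electronic energy above the separated molecules at ωB97M-V/def2-TZVP//B3LYP-D3(BJ)/def2-SVP in the gas phase for the ethyl member, 14.5 kcal/mol, and that for the cyclopropyl member, 13.7 kcal/mol, are about the same. That leaves me with a range of 7.1 kcal/mol between the lowest and the highest value of the barrier in electronic energy above the separated molecules at ωB97M-V/def2-TZVP//B3LYP-D3(BJ)/def2-SVP in the gas phase in the series.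

One quantity at a time now, and the charges are IAO charges and the bond orders are of Wiberg's kind, in the IAO basis, at B3LYP-D3(BJ)/def2-SVP. I begin at the saddle point, with the two new bonds. How long is each there? For the carbon-carbon bond, in rising order of the length of C1-C8 at the transition state: the ethoxy member, 2.11 Å; the cyclopropyl member, 2.16 Å, and the ethyl member, 2.16 Å, and the methoxymethyl member, 2.16 Å, about the same. For the carbon-nitrogen bond, in rising order of the length of N5-C2 at the transition state: the ethoxy member, 2.16 Å; the cyclopropyl member, 2.21 Å, and the methoxymethyl member, 2.22 Å, and the ethyl member, 2.23 Å, about the same. Where does each saddle point stand along the path? I take the carbon group in turn: the transition state of the methoxymethyl member is early, the transition state of the ethyl member is early, and the transition state of the cyclopropyl member is early. Then the oxygen on C8: the transition state of the ethoxy member is central.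

Now I compare the two sides of the reaction. In rising order of the reaction energy in electronic energy between the separate, relaxed molecules of the two sides at ωB97M-V/def2-TZVP//B3LYP-D3(BJ)/def2-SVP in the gas phase: the methoxymethyl member, -45.4 kcal/mol; the ethyl member, -43.6 kcal/mol, and the cyclopropyl member, -43.5 kcal/mol, about the same; the ethoxy member, -38.7 kcal/mol. Does the reaction energy go along with the barrier here?

Among the four members, in every pair that differs in both, the lower barrier in electronic energy above the separated molecules at ωB97M-V/def2-TZVP//B3LYP-D3(BJ)/def2-SVP in the gas phase goes with the lower reaction energy between the separate, relaxed molecules of the two sides.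

Now the alkene atoms. I begin with the bare methylene: in rising order of the charge on C2 at the transition state: the ethoxy member, -0.28 e; the cyclopropyl member, -0.24 e, and the ethyl member, -0.24 e, and the methoxymethyl member, -0.24 e, about the same. C8 carries the varied group. I read its charge for each member: in rising order of the charge on C8 at the transition state: the methoxymethyl member, -0.04 e; the cyclopropyl member, -0.01 e, and the ethyl member, -0.01 e, about the same; the ethoxy member, 0.18 e. Does the charge on C8 go along with the barrier here?

Among the four members, in every pair that differs in both, the lower barrier in electronic energy above the separated molecules at ωB97M-V/def2-TZVP//B3LYP-D3(BJ)/def2-SVP in the gas phase goes with the more negative charge on C8 at the transition state.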